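`Fc1cccc(C[C:4]#[CH:9])c1.C[S:7][OH:2]`

I start with the drawing. C9 is the terminal alkyne carbon and carries one hydrogen. C4 is its inner neighbour and carries the methylene group that leads to the fluorinated benzene ring. S7 carries a methyl group and O2, and O2 carries H2. I write the whole change down: `Fc1cccc(C[C:4]#[CH:9])c1.C[S:7][OH:2]>>C[S@:7](/[CH:9]=[CH:4]/Cc1cccc(F)c1)=[O:2]`.

Now I read the changes off both sides. C4-H2 forms. C9-S7 forms. O2-H2 breaks. C4-C9 is drawn triple on the left and double on the right. S7-O2 is drawn single on the left and double on the right. As drawn, from left to right, this step is a syn addition of a sulfenic acid to an alkyne over five centres, giving the vinyl sulfoxide.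

Three questions are open for me. How high is the barrier of this step? How far does that number move when I change the kind of energy? How far does it move when I change the level on the same geometries?

I fix my reference before I quote anything. The setting, unless another is named: electronic energy, ωB97M-V/def2-TZVP//B3LYP-D3(BJ)/def2-SVP, the gas phase; a barrier is measured from the complex of the two partners.

I begin with the bare number, and the calculation gives a barrier in electronic energy above the complex of the two partners at ωB97M-V/def2-TZVP//B3LYP-D3(BJ)/def2-SVP in the gas phase that comes to 22.7 kcal/mol. Next I take zero-point energy and find a barrier in electronic energy with zero-point energy above the complex of the two partners at ωB97M-V/def2-TZVP//B3LYP-D3(BJ)/def2-SVP in the gas phase that comes to 20.4 kcal/mol. Enthalpy is my next kind, and for it I write down a barrier in enthalpy above the complex of the two partners at ωB97M-V/def2-TZVP//B3LYP-D3(BJ)/def2-SVP in the gas phase that comes to 19.4 kcal/mol. Then I go to free energy and note a barrier in free energy (harmonic, 1 atm) above the complex of the two partners at ωB97M-V/def2-TZVP//B3LYP-D3(BJ)/def2-SVP in the gas phase that comes to 21.9 kcal/mol.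

The treatment after Grimme gives each vibration an entropy between that of a harmonic oscillator and that of a free rotor, the softer the vibration the closer to the rotor, while zero-point energy and enthalpy stay harmonic. With that treatment I have a barrier in free energy (low modes after Grimme, 1 atm) above the complex of the two partners at ωB97M-V/def2-TZVP//B3LYP-D3(BJ)/def2-SVP in the gas phase that comes to 21.5 kcal/mol.

The standard state is the last thing I change. For the harmonic modes I get a barrier in free energy (harmonic, 1 M) above the complex of the two partners at ωB97M-V/def2-TZVP//B3LYP-D3(BJ)/def2-SVP in the gas phase that comes to 21.9 kcal/mol. For the low modes after Grimme I get a barrier in free energy (low modes after Grimme, 1 M) above the complex of the two partners at ωB97M-V/def2-TZVP//B3LYP-D3(BJ)/def2-SVP in the gas phase that comes to 21.5 kcal/mol.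

I move on to the level and keep the geometries as they are. With the saddle point and the minima on both sides kept as optimised at B3LYP-D3(BJ)/def2-SVP, the barrier in electronic energy above the complex of the two partners in the gas phase comes to 19.8 kcal/mol at B3LYP-D3(BJ)/def2-SVP, 20.6 kcal/mol at B3LYP/6-31G(d), 23.4 kcal/mol at M06-2X/def2-TZVP, 26.0 kcal/mol at ωB97X-D/6-311+G(d,p) and 22.7 kcal/mol at ωB97M-V/def2-TZVP.

I take each one against the geometry's own level, one at a time. Going from B3LYP-D3(BJ)/def2-SVP to B3LYP/6-31G(d)//B3LYP-D3(BJ)/def2-SVP, in electronic energy in the gas phase, moves the barrier, counted from the complex of the two partners, by 0.8 kcal/mol, which counts as about the same. Next, going from B3LYP-D3(BJ)/def2-SVP to M06-2X/def2-TZVP//B3LYP-D3(BJ)/def2-SVP, in electronic energy in the gas phase, raises the barrier, counted from the complex of the two partners, by 3.6 kcal/mol. Then, going from B3LYP-D3(BJ)/def2-SVP to ωB97X-D/6-311+G(d,p)//B3LYP-D3(BJ)/def2-SVP, in electronic energy in the gas phase, raises the barrier, counted from the complex of the two partners, by 6.2 kcal/mol.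

One thing remains: where the step ends.

The step has a reaction energy in electronic energy between the minima at the two ends of the path at B3LYP-D3(BJ)/def2-SVP in the gas phase that comes to -15.3 kcal/mol.

The step has a reaction energy in electronic energy between the minima at the two ends of the path at ωB97M-V/def2-TZVP//B3LYP-D3(BJ)/def2-SVP in the gas phase that comes to -24.1 kcal/mol.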